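`CC1(C)CC(=O)C[C@@]2(C)[C@H](c3ccoc3)[C:5](=[O:1])[C@H]3O[C@@]312.[RuH2:3]<-1<-2(<-[C-]#[O+])<-[P](C)(CC[NH:4]2CC[P]1(C)C)C`

A: The organic partner is a fused diketone, a six-membered ring sharing an edge with a five-membered ring, and it meets a ruthenium hydride complex at the carbonyl C5-O1 in the five-membered ring. `CC1(C)CC(=O)C[C@@]2(C)[C@H](c3ccoc3)[C:5](=[O:1])[C@H]3O[C@@]312.[RuH2:3]<-1<-2(<-[C-]#[O+])<-[P](C)(CC[NH:4]2CC[P]1(C)C)C>>CC1(C)CC(=O)C[C@@]2(C)[C@H](c3ccoc3)[C@H:5]([O-:1])[C@H]3O[C@@]312.[RuH+:3]<-1<-2(<-[C-]#[O+])<-[NH:4](CC[P]2(C)C)CC[P]1(C)C`

B: What flanks that carbonyl?

A: On one side, a carbon bearing a furan ring attached through its third position; on the other, a carbon of the epoxide fused to the five-membered ring. The other ketone sits in the six-membered ring, along with a carbon carrying a pair of methyl groups.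

B: How do the partners stand before anything moves?

A: At the start the two molecules make up one complex. The source of both geometries and energies is OrbMol v2 (a neural network potential).

B: What sits on the metal?

A: The ligands on Ru3 at the start include carbon monoxide and an amine pincer with two dimethylphosphino arms. Each phosphorus reaches N4 through an ethylene bridge. Ru3 also bears H3 and a further hydride, and N4 carries H4.

B: Which atoms take part in the step?

A: By the drawing, C5-H3 forms, and Ru3-H3 breaks. In kind, the step is a hydride transfer from ruthenium to a carbonyl carbon, which gives an ion pair.

B: The drawing keeps H4 on N4 throughout. What does that hydrogen do?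

A: H4 stays on N4, and at the end it holds O1 in an ion pair, and its own move was not followed.

B: And does H3 leave the metal entirely at the end?

A: The drawing leaves it out, but at the end H3 is still held by Ru3 as well.

B: What can we say about the shape along the way?

A: No bond lengths are given for the start and the end, as too few were checked. The transition state carries the story. Ru3-H3 is 1.76 Å in the transition state, and C5-H3 reads 1.68 Å at the saddle point. The angle Ru3-H3-C5 is 148° at the transition state. O1-C5 is 1.24 Å in the transition state. At the saddle point N4-H4 comes to 1.03 Å, while at the transition state O1···H4 stands at 1.84 Å. The angle N4-H4-O1 is 160° in the transition structure. Ru3-N4 is 2.19 Å at the transition state.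

B: And the energies?

A: OrbMol v2 aims to copy ωB97M-V/def2-TZVPD, and a small network trained at that level on similar steps corrected its electronic energies. Zero-point energy is left out of the electronic energies, and a hydrogen moves in this step. Gas-phase electronic energy is meant, measured from the starting form. The step crosses a 3.5 kcal/mol barrier. One arrangement and conformer of the partners was followed, and a lower one is not ruled out.

B: Where does it finish?

A: The end lies 3.4 kcal/mol below the start. That end form meets a return barrier of 6.9 kcal/mol.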